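Student: When people quote "the barrier" for this step, which number do they mean, and how high is it?

Tutor: Let us begin with the drawing, `C[CH:7]=[N+:8]=[N-:6].CCO[C:5](C)=[CH2:3]>>CCO[C@:5]1(C)[N:6]=[N:8][C@H:7](C)[CH2:3]1`. C7 carries a methyl group and a hydrogen and is bonded to N8, which is bonded to the terminal N6. In the other molecule, C5 carries a methyl group and an ethoxy group, while C3 is a methylene end.

As drawn, from left to right, this step is a 1,3-dipolar cycloaddition of a diazo compound to an alkene.

C7-C3 and N6-C5 are the new bonds, and they close a ring of five atoms in the product. C3-C5 drops to a single bond. C7-N8 drops to a single bond as well.

From these structures the forecaster reasoned that C7 would be the nucleophilic end of the dipole. It reasoned that C3 would be nucleophilic too and that the pairing would be mismatched. The ethoxy group on C5 was expected to slow the addition. The forecaster expected the methyl groups at C7 and C5 to add some cost at the forming bonds. The forecaster reasoned that the reaction energy would be governed by two pi bonds giving way to two sigma bonds. It thought the diazo partner a high-energy dipole. It expected an exothermic step. It expected the lost conjugation of the ethoxy group and the new quaternary centre at C5 to reduce that release slightly.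

Now to your question. For this answer, unless something else is named, barriers are counted from the separated molecules and given in electronic energy, in the gas phase, at ωB97M-V/def2-TZVP//B3LYP-D3(BJ)/def2-SVP. On that footing the calculation arrives at a barrier that comes to 20.6 kcal/mol above the separated molecules, in electronic energy at ωB97M-V/def2-TZVP//B3LYP-D3(BJ)/def2-SVP in the gas phase. The blind forecast of 19.0 kcal/mol for the barrier in electronic energy above the separated molecules at ωB97M-V/def2-TZVP//B3LYP-D3(BJ)/def2-SVP in the gas phase lies 1.6 kcal/mol under the calculated value and counts as a hit.

Other kinds of energy describe the same saddle point. Counting zero-point vibrations leaves a barrier that comes to 21.9 kcal/mol above the separated molecules, in electronic energy with zero-point energy at ωB97M-V/def2-TZVP//B3LYP-D3(BJ)/def2-SVP in the gas phase. For enthalpy we have a barrier that comes to 21.2 kcal/mol above the separated molecules, in enthalpy at ωB97M-V/def2-TZVP//B3LYP-D3(BJ)/def2-SVP in the gas phase.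

The free energy of activation is the free-energy gap between the saddle point and the starting molecules, the quantity that a rate constant depends on. The plain harmonic treatment yields a barrier that comes to 34.5 kcal/mol above the separated molecules, in free energy (harmonic, 1 atm) at ωB97M-V/def2-TZVP//B3LYP-D3(BJ)/def2-SVP in the gas phase. Handling the low modes separately gives a barrier that comes to 35.0 kcal/mol above the separated molecules, in free energy (low modes after Grimme, 1 atm) at ωB97M-V/def2-TZVP//B3LYP-D3(BJ)/def2-SVP in the gas phase. The standard state is the remaining choice. The harmonic treatment then comes with a barrier that comes to 32.6 kcal/mol above the separated molecules, in free energy (harmonic, 1 M) at ωB97M-V/def2-TZVP//B3LYP-D3(BJ)/def2-SVP in the gas phase. The low-mode treatment comes with a barrier that comes to 33.1 kcal/mol above the separated molecules, in free energy (low modes after Grimme, 1 M) at ωB97M-V/def2-TZVP//B3LYP-D3(BJ)/def2-SVP in the gas phase.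

And where does the step lead? The path ends with a reaction energy that comes to -37.6 kcal/mol between the minima at the two ends of the path, in electronic energy at ωB97M-V/def2-TZVP//B3LYP-D3(BJ)/def2-SVP in the gas phase. The geometry method alone has a reaction energy that comes to -28.9 kcal/mol between the minima at the two ends of the path, in electronic energy at B3LYP-D3(BJ)/def2-SVP in the gas phase. The relaxed molecules show a reaction energy that comes to -39.0 kcal/mol between the separate, relaxed molecules of the two sides, in electronic energy at ωB97M-V/def2-TZVP//B3LYP-D3(BJ)/def2-SVP in the gas phase. As for the reaction energy, the blind forecast of -38.0 kcal/mol for the reaction energy in electronic energy between the separate, relaxed molecules of the two sides at ωB97M-V/def2-TZVP//B3LYP-D3(BJ)/def2-SVP in the gas phase lies 1.0 kcal/mol over the calculated value and counts as a hit.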